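The bonds to be made and broken are read from the labelled reaction as drawn: `CC(=O)[N-:5]/[N+:2](C)=[N:4]/C.CC(=O)O[CH:6]=[CH2:3]>>CC(=O)O[C@H:6]1[N:5](C(C)=O)[N:2](C)[N:4](C)[CH2:3]1`. The step drawn here, read from left to right, is a 1,3-dipolar cycloaddition of an azimine to an alkene.

N4-C3 and N5-C6 are the two bonds that form, and no bond breaks; N4-N2 drops to a single bond, and C3-C6 drops to a single bond. The left-hand molecule is the azimine, a chain of three nitrogen atoms with N2 in the middle. N2 carries a methyl group and the formal positive charge, and it is joined by a double bond to N4. N4 carries the second methyl group. N5, at the other end of the chain, carries the formal negative charge and an acetyl group. The right-hand molecule is vinyl acetate. Its double bond joins C3, a methylene end with two hydrogens, to C6, which bears one hydrogen and the acetoxy group, attached through its oxygen. The ends of the azimine meet the ends of the alkene in a definite sense: the methyl-bearing N4 is joined to the methylene end C3, and the acetyl-bearing N5 is joined to C6, the carbon with the acetoxy group. The product holds a new five-membered ring of three nitrogen atoms and two carbon atoms, with both formal charges gone. C6 is a stereocentre in the product as drawn, bearing the acetoxy group, one hydrogen, N5 and C3.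

Electronic energies in the gas phase, barriers from the separated molecules; both levels on geometries from B3LYP-D3(BJ)/def2-SVP. The transition state computed for this step is the endo one. Between B3LYP/def2-SVP and B3LYP-D3(BJ)/def2-SVP this step's barrier moves by -10.5 kcal/mol: from 16.6 kcal/mol to 6.1 kcal/mol. The 154 steps of its class computed alike show -10.3 kcal/mol in the median for that change, eight of ten between -11.6 kcal/mol and -8.5 kcal/mol: this step lies inside that span. A next step of this class computed alike: its barrier at B3LYP/def2-SVP plus the class's median, give or take 1.8 kcal/mol, is what to expect at B3LYP-D3(BJ)/def2-SVP: it held in eight of ten or more of these steps. For this step too the sum came within the allowance: 6.3 kcal/mol, 0.2 kcal/mol from its barrier at B3LYP-D3(BJ)/def2-SVP. With the geometries unchanged, a better level, ωB97M-V/def2-TZVP, gives this step a barrier of 15.8 kcal/mol.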